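In `C[C:3]1(O)N[C:4]1=O.O=[C:1]=[NH:7]>>C[C:3]1(O)N[C:4](=O)[NH:7][C:1]1=O`, the left-hand molecule is a three-membered ring of C3, C4 and one nitrogen, with a methyl group and a hydroxyl group on C3 and a carbonyl oxygen on C4. A carbon-carbon bond forms, a carbon-nitrogen bond forms, a carbon-carbon bond breaks and a carbon-nitrogen double bond becomes a single bond: this pattern the step shares with the other members of its class, steps that start from two molecules, all from a public data set, all recomputed alike. Of a structure only the changing bonds, and which of them have an atom in common, decide on membership; 10 non-hydrogen atoms is the largest member's size. The ring nitrogen is bonded to both C3 and C4 and carries one hydrogen. C3 has no hydrogen: its four bonds go to the methyl carbon, the hydroxyl oxygen, the ring nitrogen and C4. C4 and the ring nitrogen make up an amide within the ring. The partner is isocyanic acid: C1 sits between an oxygen and N7, doubly bonded to each, and N7 carries one hydrogen. C3-C4 is the ring bond that breaks, and the three-membered ring opens with it. C3-C1 forms, N7-C4 forms, and N7-C1 drops to a single bond. At the saddle point the reacting atoms C3, C4, N7 and C1 make a ring of four atoms. The product, `C[C:3]1(O)N[C:4](=O)[NH:7][C:1]1=O`, has a five-membered ring of C3, C1, N7, C4 and the nitrogen from the small ring; C3 now bears C1 in place of C4, C4 now bears N7 in place of C3, and N7 stands between two carbonyl carbons. On geometries from B3LYP-D3(BJ)/def2-SVP throughout: electronic energies in the gas phase, with barriers from the separated molecules. From M06-2X/def2-TZVP to ωB97M-V/def2-TZVP this step's barrier goes from 46.4 kcal/mol to 46.2 kcal/mol: by -0.2 kcal/mol. That move has a median of +0.6 kcal/mol in its class (44 steps computed alike) and runs from -0.8 kcal/mol to +1.2 kcal/mol in eight of ten: this step lies inside that span. Here the allowance outweighs the class's median move, +0.6 kcal/mol; take the barrier at M06-2X/def2-TZVP of a next step computed alike and add the median of its class; the barrier at ωB97M-V/def2-TZVP should lie within 1.4 kcal/mol of that: in the class itself that held for eight of ten or more of the steps. This step's own barriers, 46.4 kcal/mol at M06-2X/def2-TZVP and 46.2 kcal/mol at ωB97M-V/def2-TZVP, differ by 0.2 kcal/mol; the sum with the median, 47.0 kcal/mol, is 0.8 kcal/mol off, within the allowance; here the barrier at M06-2X/def2-TZVP taken as it is lies nearer than the sum. This step belongs to the 44 steps counted.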